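`C[C:9](=O)[C@@:1]1(C2CCCC2)[CH:7]=[CH:2][CH:4]=[CH:8]1>>C[C:9](=O)[C@@H:7]1[C:1](C2CCCC2)=[CH:8][CH:4]=[CH:2]1`

`COC(=O)C[C@:1]1([C:9](C)=O)[CH:7]=[CH:2][CH:4]=[CH:8]1>>COC(=O)C[C:1]1=[CH:8][CH:4]=[CH:2][C@@H:7]1[C:9](C)=O`

As drawn, from left to right, either reaction is a [1,5]-sigmatropic shift of an acyl group around a cyclopentadiene ring.

The two structures differ in one group on C1: a cyclopentyl group in the cyclopentyl member and, in the (methoxycarbonyl)methyl member, a methylene carbon bearing a methyl ester group. Each reactant is a cyclopentadiene whose five-membered ring runs C1, C7, C2, C4, C8. C1 is the saturated carbon of that ring and carries two substituents: the group that is changed, and an acetyl group attached through its carbonyl carbon C9. The ring double bonds are C7-C2 and C4-C8. In both members C9-C1 breaks and C9-C7 forms, so the acetyl group ends up on C7, the ring neighbour of C1. In the same step C7-C2 and C4-C8 each drop to a single bond, while C1-C8 and C2-C4 each rise to a double bond. The changed group therefore sits directly on an atom that loses a bond, and it stays on C1, which is bonded to C7, the atom that receives the acetyl group. Each product is again a cyclopentadiene. Its saturated ring carbon is C7, holding the acetyl group and a hydrogen, and C1 is now a double-bonded ring carbon carrying the cyclopentyl or (methoxycarbonyl)methyl group.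

One set of geometries, from B3LYP-D3(BJ)/def2-SVP, serves both kinds of energy, and the harmonic frequencies come from there too; the barriers are given at B3LYP-D3(BJ)/def2-SVP, in the gas phase, all of them; for either member a barrier is the height above the reactant at its lowest located minimum; gaps of 1.0 kcal/mol or less are left uncalled; the free energies are for 298.15 K, each molecule taken as an ideal gas at 1 atm.

In electronic energy the calculation gives 19.8 kcal/mol for the cyclopentyl member and 20.3 kcal/mol for the (methoxycarbonyl)methyl member; at 0.5 kcal/mol apart the two are too close to call.

In free energy the barrier is 18.6 kcal/mol for the cyclopentyl member and 20.1 kcal/mol for the (methoxycarbonyl)methyl member, a gap of 1.5 kcal/mol with the cyclopentyl member as the lower.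

Going from electronic energy to free energy, the barrier of the cyclopentyl member moves by -1.2 kcal/mol, that of the (methoxycarbonyl)methyl member by -0.2 kcal/mol; with its sign, as the (methoxycarbonyl)methyl member's barrier less the cyclopentyl member's, the gap reads +0.5 kcal/mol and then +1.5 kcal/mol: a move of 1.0 kcal/mol.

Among 155 counted pairs that 129 reactions of the class form, the sizes of the moves have these medians: 0.6 kcal/mol for a barrier, 0.5 kcal/mol for a gap; for eight of ten gaps the move is 1.0 kcal/mol or less; the order that is called in electronic energy, in 65 pairs, stands in free energy in 55, is turned round in none and is too close to call in 10; this pair is one of those counted.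

As for a further pair of this class, the estimate of the gap in free energy is the gap in electronic energy, to within 1.0 kcal/mol in eight cases of ten; a single barrier moves further, though by less than twice as much: 0.6 kcal/mol in the median against 0.5 kcal/mol; what is counted is what the change of the kind of energy does to a pair's gap, not the error of the harmonic treatment.

This pair's gap moves by 1.0 kcal/mol, within the allowance of 1.0 kcal/mol; and an order that cannot be called in electronic energy is called in free energy: the lower barrier is the cyclopentyl member's.

How often such an estimate holds was counted on some computed cases of the class; for further cases it may hold less often.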